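The step as drawn: `C1(c2c3ccc(C(O)=O)cc3n3C[C@H](N(C)C(=O)C[N:8](C)C)COc4c(cccc4)-c32)CCCCC1.C[CH2:7][Br:6]>>C1CC(CCC1)c1c2ccc(C(=O)O)cc2n2c1-c1ccccc1OC[C@H](C2)N(C(C[N+:8](C)([CH2:7]C)C)=O)C.[Br-:6]`. N8 carries two methyl groups and a methylene group, and that methylene joins the carbonyl carbon of an amide. C7 is the methylene carbon of the bromoethane, and it carries a methyl group and Br6. What happens here is a halide displacement at carbon by a tertiary amine. In the product N8 carries four carbon groups and a formal positive charge, and bromide is a separate anion. N8-C7 is the new bond and C7-Br6 is lost, so two neutral molecules give two charged species.

What is open is this: how high is the saddle point between these two sides, and what becomes of that height when the kind of energy or the zero is changed? Before any figure, the convention: the measure is gas-phase electronic energy, from the separated molecules, unless noted. OrbMol v2 (a neural network potential) provided both geometries and energies. The calculation puts the saddle point at a barrier of 15.2 kcal/mol, in electronic energy, above the separated molecules. The path started from a single starting conformer.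

Next comes the kind of energy: what does the same saddle point look like in free energy? The soft vibrations are handled after Grimme: the entropy of each vibration lies between that of a harmonic oscillator and that of a free rotor, the softer the vibration the closer to the rotor, while zero-point energy and enthalpy stay harmonic. The barrier from the separated molecules rises by 15.4 kcal/mol when free energy (298 K, 1 atm, low modes after Grimme) is used instead of electronic energy. The free-energy figure is a barrier of 30.6 kcal/mol, in free energy, above the separated molecules.

Then the zero: is the count taken from the two molecules apart, or from the two held as one unit on the reactant side? From the partners' complex the electronic barrier is 8.6 kcal/mol higher than from the isolated molecules. The saddle point then stands at a barrier of 23.8 kcal/mol, in electronic energy, above the two partners' complex. The free-energy counterpart is a barrier of 25.5 kcal/mol, in free energy, above the partners' complex. The potential mimics ωB97M-V/def2-TZVPD.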